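`Cl[C:2]([CH:7]=[C:3]=[O:8])=[O:6].FC(F)(F)[C:1](C(F)(F)F)=[O:9]`

Start with what stays the same in both reactions. The carbonyl partner is `[O:9]=[C:1](C(F)(F)F)C(F)(F)F` each time, with two trifluoromethyl groups on C1 and O9 double-bonded to it. The other partner carries the same chain in both cases: O8 double-bonded to C3, C3 double-bonded to C7, C7 joined to C2, and C2 double-bonded to O6. You can follow every reacting atom in the chloro reaction as drawn: `Cl[C:2]([CH:7]=[C:3]=[O:8])=[O:6].FC(F)(F)[C:1](C(F)(F)F)=[O:9]>>FC(F)(F)[C:1]1(C(F)(F)F)[O:6][C:2](Cl)=[CH:7][C:3](=[O:8])[O:9]1`. Two bonds form, O6-C1 and C3-O9. The drawn product `[O:8]=[C:3]1[CH:7]=[C:2](Cl)[O:6][C:1](C(F)(F)F)(C(F)(F)F)[O:9]1` holds a six-membered ring. In that product, C2-C7 has risen to a double bond and C1-O9, O6-C2 and C3-C7 have each dropped to a single bond.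

What changes? The group on C2: chlorine in the chloro member, an isopropoxy group in the isopropoxy member, whose reactant is `CC(C)O[C:2](=[O:6])[CH:7]=[C:3]=[O:8]`. Where does that group sit relative to the reacting atoms? Right on C2, an atom that forms no new bond, though C2-C7 and O6-C2 both change order there. O6, directly bonded to C2, is one end of a forming bond.

That leaves you three questions. What happens to the barrier? What happens to O6-C1, next to the change? And what happens to C3-O9, on the other side of the new ring?

For any energy, you need the convention: barriers are counted from the separated molecules; unless something else is named they are given in electronic energy, in the gas phase, at ωB97M-V/def2-TZVP//B3LYP-D3(BJ)/def2-SVP. In the calculation, from the chloro member to the isopropoxy member the barrier in electronic energy above the separated molecules at ωB97M-V/def2-TZVP//B3LYP-D3(BJ)/def2-SVP in the gas phase goes down by 4.9 kcal/mol, from 5.6 kcal/mol to 0.7 kcal/mol. The calculation also offers a second pair of barriers: the barrier in electronic energy above the separated molecules at B3LYP-D3(BJ)/def2-SVP in the gas phase for the chloro member, 0.2 kcal/mol, is higher than that for the isopropoxy member, -5.2 kcal/mol.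

Now open up each transition state. For what comes next, by bond order is meant the Wiberg bond order in the IAO basis, by charge the IAO charge, at B3LYP-D3(BJ)/def2-SVP. The transition state is early in both members. Take O6-C1, the forming bond beside the changed group. O6-C1 at the transition state of the isopropoxy member, 1.84 Å, is shorter than that bond at the transition state of the chloro member, 1.90 Å. Then go across to C3-O9. C3-O9 at the transition state of the chloro member, 1.98 Å, is shorter than that bond at the transition state of the isopropoxy member, 2.07 Å. How do the two new bonds compare inside each member? C3-O9 at the transition state of the chloro member, 1.98 Å, is longer than O6-C1, 1.90 Å, and C3-O9 at the transition state of the isopropoxy member, 2.07 Å, is longer than O6-C1, 1.84 Å.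

What sits on the oxygens that are forming these bonds? Look at O6: the charge on O6 at the transition state of the chloro member, -0.37 e, is more positive than that at the transition state of the isopropoxy member, -0.43 e. Now look at O9: the charge on O9 at the transition state of the isopropoxy member, -0.45 e, is more negative than that at the transition state of the chloro member, -0.41 e. And the carbons these oxygens are bonding to, C3 and C1? The two members are about the same in the charge on C3 and the charge on C1, all at the transition state.

Where does each step end? The reaction energy in electronic energy between the separate, relaxed molecules of the two sides at ωB97M-V/def2-TZVP//B3LYP-D3(BJ)/def2-SVP in the gas phase for the chloro member, -20.9 kcal/mol, and that for the isopropoxy member, -20.3 kcal/mol, are about the same.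

And the C3-O9 distance at the transition state, does it go with the barrier here?

In this pair the lower barrier in electronic energy above the separated molecules at ωB97M-V/def2-TZVP//B3LYP-D3(BJ)/def2-SVP in the gas phase goes with the longer C3-O9 distance at the transition state.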